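`CC(C)/[CH:6]=[S+:3]/[O-:4].CN(C)C(=O)[CH:2]=[CH2:5]>>CC(C)[C@H:6]1[S:3][O:4][C@H:2](C(=O)N(C)C)[CH2:5]1`

`CC(C)/[CH:6]=[S+:3]/[O-:4].C1CC1[CH:2]=[CH2:5]>>CC(C)[C@H:6]1[S:3][O:4][C@H:2](C2CC2)[CH2:5]1`

Each of the two reactions drawn here, read from left to right, is a 1,3-dipolar cycloaddition of a sulfine (a thiocarbonyl oxide) to an alkene.

What stays the same in both reactions is the sulfine: C6 carries an isopropyl group and one hydrogen and is double-bonded to S3, and S3, with a formal positive charge, is singly bonded to O4, with a formal negative charge. The alkene is built alike in the two reactions, with a methylene end C5 double-bonded to C2, which carries one hydrogen and one substituent. In the dimethylcarbamoyl member and the cyclopropyl member alike, two bonds form, C6-C5 and O4-C2, and no bond breaks as drawn; C6-S3 drops to a single bond, and C5-C2 drops to a single bond. The one group that is changed sits directly on C2, an atom of the new O4-C2 bond. In the dimethylcarbamoyl member it is the dimethylcarbamoyl group, joined to C2 through its carbonyl carbon, which also bears a nitrogen with two methyl groups. In the cyclopropyl member it is a three-membered carbon ring, joined to C2 through one of its ring carbons. Each product is a neutral five-membered ring, running C6, S3, O4, C2, C5, with the isopropyl group on C6 and the changed group on C2.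

No structure is optimised anew for either level: the geometries are those of B3LYP-D3(BJ)/def2-SVP; electronic energy and the gas phase hold for every barrier here; at 1.0 kcal/mol or less a gap counts as too close to call; for either member a barrier is the height above the separated molecules. Each member's transition state is the exo one; the endo paths are not compared here.

At M06-2X/def2-TZVP, the dimethylcarbamoyl member has a barrier of 12.9 kcal/mol and the cyclopropyl member one of 18.1 kcal/mol; the gap is 5.2 kcal/mol, and the lower barrier is the dimethylcarbamoyl member's.

At ωB97M-V/def2-TZVP the calculation gives 13.4 kcal/mol for the dimethylcarbamoyl member and 18.8 kcal/mol for the cyclopropyl member, a gap of 5.4 kcal/mol with the dimethylcarbamoyl member as the lower.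

Going from M06-2X/def2-TZVP to ωB97M-V/def2-TZVP, the barrier of the dimethylcarbamoyl member moves by +0.5 kcal/mol, that of the cyclopropyl member by +0.7 kcal/mol; taken as the cyclopropyl member's barrier less the dimethylcarbamoyl member's, the gap is +5.2 kcal/mol at M06-2X/def2-TZVP and +5.4 kcal/mol at ωB97M-V/def2-TZVP, a move of 0.2 kcal/mol.

For the 481 pairs counted in this class, which 378 reactions make up, a single barrier moves by a median of 0.3 kcal/mol, the gap of a pair by a median of 0.2 kcal/mol, signs left aside; eight of ten gaps keep within 0.4 kcal/mol; the order that is called at M06-2X/def2-TZVP, in 337 pairs, stands at ωB97M-V/def2-TZVP in 320, is turned round in none and is too close to call in 17; the count holds this pair too.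

Where a further pair of the class comes in, the gap at ωB97M-V/def2-TZVP is estimated as the gap at M06-2X/def2-TZVP, plus or minus 0.4 kcal/mol in eight cases of ten; against a gap's 0.2 kcal/mol, a barrier's own median move is 0.3 kcal/mol: more, but not twice as much; how true either level is lies outside these numbers.

This pair's own move of the gap, 0.2 kcal/mol, lies within the 0.4 kcal/mol of eight in ten; the pair's order holds: the dimethylcarbamoyl member has the lower barrier at M06-2X/def2-TZVP and at ωB97M-V/def2-TZVP.

How often such an estimate holds was counted on some computed cases of the class; for further cases it may hold less often.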